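`CC(=O)/[CH:6]=[N+:7](/C)[O-:8].COB(OC)[CH:5]=[CH2:9]`

Both reactions start from the same dipole, `CC(=O)/[CH:6]=[N+:7](/C)[O-:8]`. Its C6 carries an acetyl group and is double-bonded to N7. N7 carries a methyl group and O8, with a formal positive charge on N7 and a formal negative charge on O8. Both reactions also use an alkene with a methylene end, C9, and a substituted carbon, C5. Two bonds form, C6-C5 and O8-C9, and a ring of five atoms closes through C5, C6, N7, O8 and C9. C5-C9 drops to a single bond. C6-N7 drops to a single bond.

What differs is the group on C5. One alkene is `COB(OC)[CH:5]=[CH2:9]`, in which the boron of the dimethoxyboryl group is bonded directly to C5. Its reaction with the dipole is drawn as `CC(=O)/[CH:6]=[N+:7](/C)[O-:8].COB(OC)[CH:5]=[CH2:9]>>COB(OC)[C@H:5]1[C@@H:6](C(C)=O)[N:7](C)[O:8][CH2:9]1`. The other alkene is `COC[CH:5]=[CH2:9]`, in which the methoxymethyl group is joined to C5 through its methylene carbon. In both members the group stands on an atom that gains a bond.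

Does this one change touch the barrier, and by how much? What happens at the transition state to the bond that C5 acquires, and to the bond at the other end of the alkene?

The barrier comes first. What follows is electronic energy at ωB97M-V/def2-TZVP on geometries from B3LYP-D3(BJ)/def2-SVP in the gas phase, with each barrier counted from the separated molecules, wherever nothing else is named. In the calculation, from the methoxymethyl member to the dimethoxyboryl member the barrier in electronic energy above the separated molecules at ωB97M-V/def2-TZVP//B3LYP-D3(BJ)/def2-SVP in the gas phase goes down by 4.6 kcal/mol, from 12.0 kcal/mol to 7.4 kcal/mol.

Now the transition states. Both are exo, with the acetyl carbonyl s-trans to the reacting C6-N7 double bond, and in each the reacting atoms form a ring of five atoms. The group sits on C5. The next bond to ask about is C6-C5. How long is it in each member? The optimised structures have a C6-C5 distance of 2.26 Å at the transition state of the dimethoxyboryl member and a C6-C5 distance of 2.23 Å at the transition state of the methoxymethyl member.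

At the other end of the alkene, C9 meets O8. How do the two members compare at this bond? O8-C9 at the transition state of the dimethoxyboryl member, 1.98 Å, is shorter than that bond at the transition state of the methoxymethyl member, 2.03 Å.

Bond orders are Wiberg bond orders in the IAO basis, at B3LYP-D3(BJ)/def2-SVP. How far has each forming bond come? O8-C9 and C6-C5 are about equally far along at the transition state of the methoxymethyl member. Set side by side, the two members are about the same in the share of its change in bond order that C6-C5 has made and the share of its change in bond order that O8-C9 has made, all at the transition state. Along the path, the transition state is central in both members.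

Where does the step end? The reaction energy in electronic energy between the separate, relaxed molecules of the two sides at ωB97M-V/def2-TZVP//B3LYP-D3(BJ)/def2-SVP in the gas phase for the methoxymethyl member, -34.7 kcal/mol, and that for the dimethoxyboryl member, -35.0 kcal/mol, are about the same.

A second pair of barriers comes from the method that produced the geometries: the barrier in electronic energy above the separated molecules at B3LYP-D3(BJ)/def2-SVP in the gas phase for the dimethoxyboryl member, 2.4 kcal/mol, is lower than that for the methoxymethyl member, 6.2 kcal/mol.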